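The two partners are `FC(F)(F)c1ccc([N:8]=[N+:3]=[N-:6])cc1` and `C/[CH:4]=[CH:2]/[N+](=O)[O-]`. In the azide, N8 is bonded to a benzene ring that carries a trifluoromethyl group opposite to it, N3 is the middle nitrogen with the formal positive charge, and N6 is the terminal nitrogen with the formal negative charge. In the alkene, C2 bears the nitro group and C4 bears a methyl group, the two groups lying on opposite sides of the double bond as drawn.

The product is `C[C@H:4]1[N:6]=[N:3][N:8](c2ccc(C(F)(F)F)cc2)[C@@H:2]1[N+](=O)[O-]`. Reading it against the partners shows what has to happen. N8-C2 forms, so the nitrogen with the aryl group ends up next to the carbon with the nitro group. N6-C4 forms, joining the terminal nitrogen to the carbon with the methyl group. C2-C4 drops to a single bond, and N8-N3 drops to a single bond as well. In the product N6 and N3 are drawn with a double bond between them. The ring of the drawn product has five members: three nitrogens and two carbons.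

Several things are open. Where do the four ends stand at the start of the stretch in which the bonds change, and what is the energy there? Where on that stretch is the top, and how high is it? Do the bond changes come in one go or in separate stages? And where does each new bond pass the midpoint of its own change?

Two conventions come ahead of any number. On energies, what follows is electronic energy at B3LYP-D3(BJ)/def2-SVP in the gas phase wherever nothing else is named, with each barrier counted from the complex of the two partners. On bonding, the bond orders are of Wiberg's kind, in the IAO basis.

Look at the two pairs of atoms that are to be joined, close to the reactant end. In the calculation, at 4% of the stretch of the path in which the bonds change the electronic energy at B3LYP-D3(BJ)/def2-SVP in the gas phase is 9.4 kcal/mol above the complex of the two partners, with N8-C2 at 2.49 Å (bond order 0.06), N6-C4 at 2.53 Å (0.07).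

Next comes the position of the top. The reacting atoms N8, N3, N6, C4 and C2 form a ring of five atoms there, and the transition state comes at 46% of the stretch of the path in which the bonds change. A separate measure counts the bond changes themselves: judged by how far the bond changes have come, the transition state is early.

How high is that top? The path's own energy surface has a barrier of 19.9 kcal/mol in electronic energy above the complex of the two partners at B3LYP-D3(BJ)/def2-SVP in the gas phase. On the same geometries, the second method yields a barrier of 24.7 kcal/mol in electronic energy above the complex of the two partners at ωB97M-V/def2-TZVP//B3LYP-D3(BJ)/def2-SVP in the gas phase.

Is there any division of the bond changes into separate episodes? The computed profile of the bond orders settles it: along the path the bonds change in one stage.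

Where does each new bond pass its midpoint? For the bond at the carbon with the nitro group, N8-C2 reaches half of its change at 61% of the stretch of the path in which the bonds change. For the bond at the carbon with the methyl group, N6-C4 reaches half of its change at 51% of that stretch.

What remains is the product end, where the same two distances and their bond orders are the things to look at, along with the energy relative to the starting complex. Close to the end of the stretch, at 97% of the stretch of the path in which the bonds change the electronic energy at B3LYP-D3(BJ)/def2-SVP in the gas phase is 9.7 kcal/mol below the complex of the two partners, with N8-C2 at 1.58 Å (bond order 0.92), N6-C4 at 1.52 Å (0.95).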